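Look first at what is drawn. In `Cl[C:5]#[N+:3][N-:9]c1ccccc1` a chlorine sits on C5 and a phenyl ring sits on N9, with N3 between the two. As drawn, N3 carries the positive charge and N9 the negative one. The partner, `C1CC1[C:7]#[CH:4]`, is an alkyne: C7 carries a cyclopropyl group and C4 carries a hydrogen. You therefore have two molecules whose two reacting ends differ.

What can these two do? C5 and N9 each bond to one alkyne carbon, and a ring of five atoms closes, holding C5, N3, N9, C4 and C7. There are two ways to pair the ends. On the substituted carbon at carbon path, the new bonds are C5-C7 and N9-C4. That path is `Cl[C:5]#[N+:3][N-:9]c1ccccc1.C1CC1[C:7]#[CH:4]>>Cl[c:5]1[n:3][n:9](-c2ccccc2)[cH:4][c:7]1C1CC1`. On the substituted carbon at nitrogen path, the new bonds are C5-C4 and N9-C7. That path is `Cl[C:5]#[N+:3][N-:9]c1ccccc1.C1CC1[C:7]#[CH:4]>>Cl[c:5]1[n:3][n:9](-c2ccccc2)[c:7](C2CC2)[cH:4]1`. The two rings differ in one place: the cyclopropyl-bearing C7 is bonded to C5 in the first and to the phenyl-bearing N9 in the second. In both products the triple bond of the alkyne and the triple bond between C5 and N3 are gone, and both are drawn as ring bonds.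

What would you guess from the structures alone? The forecaster reasoned that the reactive occupied orbital of the chlorine-bearing molecule would be polarised toward C5. It thought that the empty orbital of the alkyne would be polarised toward C4. The forecaster expected that the best orbital match would pair C5 with C4 and leave N9 to close onto C7. The forecaster judged that the cyclopropyl group beside the phenyl-bearing N9 would count only weakly against this match. The forecaster expected that the substituted carbon at nitrogen path would have the lower barrier. It also guessed a size for the gap between the two paths.

What follows is electronic energy at ωB97M-V/def2-TZVP on geometries from B3LYP-D3(BJ)/def2-SVP in the gas phase, with each barrier counted from the separated molecules, wherever nothing else is named. Take the two barriers. The blind forecast that the substituted carbon at nitrogen path would have the lower barrier holds: the barrier in electronic energy above the separated molecules at ωB97M-V/def2-TZVP//B3LYP-D3(BJ)/def2-SVP in the gas phase on the substituted carbon at carbon path, 6.0 kcal/mol, is higher than that on the substituted carbon at nitrogen path, 4.7 kcal/mol. The blind forecast of 2.5 kcal/mol for the gap by which the substituted carbon at nitrogen path would lie below the other, both barriers taken in electronic energy above the separated molecules at ωB97M-V/def2-TZVP//B3LYP-D3(BJ)/def2-SVP in the gas phase, came out 1.2 kcal/mol too large, which counts as a hit.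

Where does that leave the two paths? The substituted carbon at nitrogen path is favoured over the substituted carbon at carbon path, of the paths computed: the barrier in electronic energy above the separated molecules at ωB97M-V/def2-TZVP//B3LYP-D3(BJ)/def2-SVP in the gas phase of the substituted carbon at nitrogen path lies 1.3 kcal/mol below that of the substituted carbon at carbon path.

Now look at the other end of each path, the products `Clc1nn(-c2ccccc2)cc1C1CC1` and `Clc1cc(C2CC2)n(-c2ccccc2)n1`: the reaction energy in electronic energy between the separate, relaxed molecules of the two sides at ωB97M-V/def2-TZVP//B3LYP-D3(BJ)/def2-SVP in the gas phase on the substituted carbon at carbon path, -115.4 kcal/mol, and that on the substituted carbon at nitrogen path, -116.4 kcal/mol, are about the same.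

Go back to the top of each path and ask what the structure looks like there. In both transition states the reacting atoms form a ring of five atoms. Charges are IAO charges and bond orders are Wiberg bond orders in the IAO basis, at B3LYP-D3(BJ)/def2-SVP. The transition state is early in both paths.

How far have the new bonds come? Take the substituted carbon at carbon path. C5-C7 stands at 15% of its change in bond order at the transition state of the substituted carbon at carbon path, and N9-C4 stands at 13% of its change in bond order. C5-C7 and N9-C4 are about equally far along at the transition state of the substituted carbon at carbon path. Now turn to the substituted carbon at nitrogen path. C5-C4 stands at 15% of its change in bond order at the transition state of the substituted carbon at nitrogen path, and N9-C7 stands at 9% of its change in bond order.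

Do the charges set the two transition states apart? You can go through them atom by atom. Begin with C5: the charge on C5 at the transition state of the substituted carbon at carbon path, -0.06 e, and that at the transition state of the substituted carbon at nitrogen path, -0.05 e, are about the same. Then N9: the charge on N9 at the transition state of the substituted carbon at carbon path, -0.16 e, is more positive than that at the transition state of the substituted carbon at nitrogen path, -0.19 e. The two alkyne carbons remain, and each has a different partner on each path. The terminal carbon C4 shows a charge of -0.22 e on C4 at the transition state of the substituted carbon at carbon path, beside a charge of -0.24 e on C4 at the transition state of the substituted carbon at nitrogen path. The cyclopropyl-bearing C7 shows a charge of -0.03 e on C7 at the transition state of the substituted carbon at carbon path, beside a charge of -0.01 e on C7 at the transition state of the substituted carbon at nitrogen path.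

One further pair of barriers remains for you to set beside the first: the barrier in electronic energy above the separated molecules at B3LYP-D3(BJ)/def2-SVP in the gas phase on the substituted carbon at nitrogen path, 0.5 kcal/mol, is lower than that on the substituted carbon at carbon path, 2.2 kcal/mol.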